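Reading the drawing, `CC(=O)OC[C:3]1=[CH:9][C@H:5](C)[N:8]=[N:6][CH2:2]1>>CC(=O)OC[C:3](/[CH:9]=[CH:5]\C)=[CH2:2].[N:8]#[N:6]`, for what sits at the reacting atoms: C5 carries a methyl group and one hydrogen and is a stereocentre, C2 is a methylene, and C3, the ring neighbour of C2, holds a methylene bonded to the oxygen of an acetate ester.

As drawn, from left to right, this step is a retro-Diels-Alder loss of dinitrogen from a 3,6-dihydropyridazine to a diene.

The reactant is a six-membered ring of C3, C9, C5, N8, N6 and C2, with double bonds at C9-C3 and N6-N8. The two nitrogens stand between C5 and C2, N8 on C5 and N6 on C2. Two bonds break: C5-N8 and C2-N6. N8 and N6 leave as dinitrogen, and N6-N8 rises to a triple bond. On the carbon side, C9-C3 drops to a single bond, while C5-C9 and C3-C2 each rise to a double bond. The product is an open-chain diene running C2, C3, C9, C5, with C2 as a terminal methylene and the methyl group on C5. Across C5-C9 the drawing has the methyl group cis to C3. C5 is no stereocentre in the diene.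

The barriers told here are electronic energies, all at B3LYP-D3(BJ)/def2-SVP; a solvent model enters by single points alone, on the geometries optimised in the gas phase; barriers are heights above the reactant at its lowest located minimum. For this step a barrier of 16.0 kcal/mol in a conductor-like polarizable continuum model of acetonitrile stands beside one of 16.5 kcal/mol in the SMD (solvation model based on density) continuum model of acetonitrile; the shift with the change of model is +0.5 kcal/mol. Taking the 345 counted steps of the class together, eight of ten shifts lie from +0.5 kcal/mol to +0.9 kcal/mol, around a median of +0.7 kcal/mol; this step, itself counted, lies at the lower edge of that span. For a further step that belongs to this class, the barrier in the SMD model of acetonitrile is estimated as the one in the conductor-like model of acetonitrile plus 0.7 kcal/mol; the margin on that is 0.2 kcal/mol (so far does the span reach from its median); the margin is on the shift alone, not on how true either model is. For the step at hand, 16.0 kcal/mol plus 0.7 kcal/mol gives 16.7 kcal/mol, and the calculation in the SMD model of acetonitrile has 16.5 kcal/mol, so that 0.2 kcal/mol lies between the two, inside the margin; without the 0.7 kcal/mol of the rule the gap is 0.5 kcal/mol.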